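The anion `N#CC[C:1]1([C:2](=[O:7])[N-:3][Cl:4])CC1` is built on a three-membered carbon ring. One ring carbon, C1, bears a cyanomethyl group and the carbonyl carbon C2. C2 holds the oxygen O7 and the nitrogen N3, and N3 carries the negative charge as drawn and the chlorine Cl4. The cyanomethyl group and the other two ring carbons take part in none of the drawn bond changes. The whole change is drawn as `N#CC[C:1]1([C:2](=[O:7])[N-:3][Cl:4])CC1>>N#CC[C:1]1([N:3]=[C:2]=[O:7])CC1.[Cl-:4]`.

As drawn, from left to right, this step is a Hofmann rearrangement of an N-haloamide anion to an isocyanate and a halide ion.

One bond forms and two break: C1-N3 is the new bond, while C1-C2 and N3-Cl4 are lost. C2-N3 rises to a double bond, and the chlorine departs as chloride. C1 thus exchanges its carbonyl neighbour for a nitrogen neighbour. Several questions follow from the drawing. Do these changes pass through one saddle point, or does an intermediate lie between them? Does the loss of chlorine run ahead of the shift of C1, or trail it? How high is the barrier, and where does the step end?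

The path has a single stage. Its saddle point has a single imaginary frequency of 457i cm-1. The optimised reactant has a C1-C2 distance of 1.53 Å at the reactant end of the path and an N3-Cl4 distance of 1.80 Å, and the product has a C1-N3 distance of 1.42 Å at the product end of the path. The saddle point itself shows lengths of 2.00 Å for C1-N3 and 1.66 Å for C1-C2 and 2.44 Å for N3-Cl4 at the transition state.

How far has each bond travelled at this point? Here charges are IAO charges and bond orders are Wiberg bond orders in the IAO basis, at B3LYP-D3(BJ)/ma-def2-SVP (with p functions on hydrogen). N3-Cl4 has made 67% of its change in bond order at the transition state, while C1-N3 has made 29% of its change in bond order. For the bond that ties C1 to the carbonyl carbon, C1-C2 has made 34% of its change in bond order. The two breaking bonds also stand apart directly: the bond order of N3-Cl4 at the transition state, 0.31, is smaller than that of C1-C2, 0.62. As for the sequence, along the path N3-Cl4 changes before C1-N3, and along the path N3-Cl4 changes before C1-C2. On average the three forming and breaking bonds stand at 43% of their change in bond order at the transition state, and the saddle point is central.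

Which atoms carry the negative charge on the way to this point? Cl4 holds -0.12 e on Cl4 at the reactant end of the path and then -0.73 e on Cl4 at the transition state. N3 holds -0.55 e on N3 at the reactant end of the path and then -0.32 e on N3 at the transition state.

The energies remain. In the energies below, what follows is free energy (low modes after Grimme, 1 atm) at ωB97X-D/def2-TZVP on geometries from B3LYP-D3(BJ)/ma-def2-SVP (with p functions on hydrogen) in a conductor-like polarizable continuum model of water, with each barrier counted from the minimum at the reactant end of the path, wherever nothing else is named; the geometries were optimised in that medium too. The climb to the saddle point comes out as a barrier of 20.3 kcal/mol above the minimum at the reactant end of the path, in free energy (low modes after Grimme, 1 atm) at ωB97X-D/def2-TZVP//B3LYP-D3(BJ)/ma-def2-SVP (with p functions on hydrogen) in a conductor-like polarizable continuum model of water. The step ends with the isocyanate and the chloride ion, at a reaction energy of -42.5 kcal/mol between the minima at the two ends of the path, in free energy (low modes after Grimme, 1 atm) at ωB97X-D/def2-TZVP//B3LYP-D3(BJ)/ma-def2-SVP (with p functions on hydrogen) in a conductor-like polarizable continuum model of water.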